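Take the reaction as drawn: `O=C1CC[N+:1](=[CH2:2])[N-:7]1.CC(=O)N[C:9](C)=[CH2:4]>>CC(=O)N[C@@:9]1(C)[CH2:2][N:1]2CCC(=O)[N:7]2[CH2:4]1`. Start with what sits on the reacting atoms. In `[CH2:2]=[N+:1]1CCC(=O)[N-:7]1`, N1 bears the formal positive charge and carries the methylene carbon C2, while N7, bonded to N1, bears the formal negative charge and has a carbonyl carbon next to it. Those two nitrogens belong to a five-membered ring. In `[CH2:4]=[C:9](C)NC(C)=O`, C9 carries a methyl group and the nitrogen of an acetylamino group, and C4 is a methylene end.

What has to happen? C2-C9 forms, N7-C4 forms, C2-N1 drops to a single bond and C9-C4 drops to a single bond. As drawn, from left to right, this step is a 1,3-dipolar cycloaddition of an azomethine imine to an alkene. The transition state here is exo. Endo and exo go by the alkene's methyl group here, and not by its amide group. The saddle point and the minima on both sides were optimised at B3LYP-D3(BJ)/def2-SVP, and every other level you will meet is a single point on those geometries.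

Two questions are open. How high is the barrier at the geometry's own level, and how far does the number differ at the others? Unless something else is named, barriers are counted from the complex of the two partners and given in electronic energy, in the gas phase, at B3LYP-D3(BJ)/def2-SVP. The calculation gives a barrier of 18.4 kcal/mol in electronic energy above the complex of the two partners at B3LYP-D3(BJ)/def2-SVP in the gas phase. For the whole step you get a reaction energy of -29.9 kcal/mol in electronic energy between the minima at the two ends of the path at B3LYP-D3(BJ)/def2-SVP in the gas phase.

Where do we go next? Begin with the level that changes only the basis set. On those same geometries it yields a barrier of 17.8 kcal/mol in electronic energy above the complex of the two partners at B3LYP-D3(BJ)/6-31G(d)//B3LYP-D3(BJ)/def2-SVP in the gas phase. Beside it comes a reaction energy of -29.8 kcal/mol in electronic energy between the minima at the two ends of the path at B3LYP-D3(BJ)/6-31G(d)//B3LYP-D3(BJ)/def2-SVP in the gas phase. From B3LYP-D3(BJ)/def2-SVP to B3LYP-D3(BJ)/6-31G(d)//B3LYP-D3(BJ)/def2-SVP the barrier, counted from the complex of the two partners, moves by 0.6 kcal/mol: the two values count as about the same; both barriers are in electronic energy in the gas phase.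

Now turn to another functional, with three basis sets in a row. With the first you find a barrier of 18.2 kcal/mol in electronic energy above the complex of the two partners at M06-2X/6-31G(d)//B3LYP-D3(BJ)/def2-SVP in the gas phase. The step as a whole comes with a reaction energy of -38.0 kcal/mol in electronic energy between the minima at the two ends of the path at M06-2X/6-31G(d)//B3LYP-D3(BJ)/def2-SVP in the gas phase. From B3LYP-D3(BJ)/def2-SVP to M06-2X/6-31G(d)//B3LYP-D3(BJ)/def2-SVP the barrier, counted from the complex of the two partners, moves by 0.2 kcal/mol: the two values count as about the same; both barriers are in electronic energy in the gas phase.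

And with the next basis set? On those geometries you get a barrier of 19.8 kcal/mol in electronic energy above the complex of the two partners at M06-2X/6-311+G(d,p)//B3LYP-D3(BJ)/def2-SVP in the gas phase. Beside it comes a reaction energy of -34.6 kcal/mol in electronic energy between the minima at the two ends of the path at M06-2X/6-311+G(d,p)//B3LYP-D3(BJ)/def2-SVP in the gas phase. From B3LYP-D3(BJ)/def2-SVP to M06-2X/6-311+G(d,p)//B3LYP-D3(BJ)/def2-SVP the barrier, counted from the complex of the two partners, rises by 1.4 kcal/mol; both barriers are in electronic energy in the gas phase.

The third basis set gives you a barrier of 21.4 kcal/mol in electronic energy above the complex of the two partners at M06-2X/def2-TZVP//B3LYP-D3(BJ)/def2-SVP in the gas phase. For the whole step the calculation has a reaction energy of -32.7 kcal/mol in electronic energy between the minima at the two ends of the path at M06-2X/def2-TZVP//B3LYP-D3(BJ)/def2-SVP in the gas phase. From B3LYP-D3(BJ)/def2-SVP to M06-2X/def2-TZVP//B3LYP-D3(BJ)/def2-SVP the barrier, counted from the complex of the two partners, rises by 3.0 kcal/mol; both barriers are in electronic energy in the gas phase.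

One more functional remains. On the same geometries it yields a barrier of 21.3 kcal/mol in electronic energy above the complex of the two partners at ωB97X-D/6-311+G(d,p)//B3LYP-D3(BJ)/def2-SVP in the gas phase. The step as a whole comes with a reaction energy of -35.0 kcal/mol in electronic energy between the minima at the two ends of the path at ωB97X-D/6-311+G(d,p)//B3LYP-D3(BJ)/def2-SVP in the gas phase. From B3LYP-D3(BJ)/def2-SVP to ωB97X-D/6-311+G(d,p)//B3LYP-D3(BJ)/def2-SVP the barrier, counted from the complex of the two partners, rises by 2.9 kcal/mol; both barriers are in electronic energy in the gas phase.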